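`C[Si](C)(C)C[C@H:5](C)[C:4](=O)[N:2]=[N+:7]=[N-:9]`

Let us start with the bonds on the board. C5-N2 forms, C5-C4 breaks and N2-N7 breaks: one new bond and two lost ones. We write the whole change with labels on the reacting atoms: `C[Si](C)(C)C[C@H:5](C)[C:4](=O)[N:2]=[N+:7]=[N-:9]>>C[Si](C)(C)C[C@H:5](C)[N:2]=[C:4]=O.[N:7]#[N:9]`.

Now we read the reactant, `C[C@@H:5](C[Si](C)(C)C)[C:4](=O)[N:2]=[N+:7]=[N-:9]`, from one end to the other. C4 is the carbonyl carbon. It is joined to its oxygen, to C5 and to N2. C5 carries a hydrogen, a methyl group and a methylene group, and that methylene is joined to a silicon atom with three methyl groups of its own. From N2 the chain of nitrogens runs on through N7 to N9.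

Next we read the products. In `C[C@@H:5](C[Si](C)(C)C)[N:2]=[C:4]=O`, N2 is joined to C5 and to C4, and C4 keeps its oxygen. C4-N2 rises to a double bond, and N7-N9 rises to a triple bond. The other product is `[N:7]#[N:9]`, made of N7 and N9. So C5 moves from C4 to N2, and N7 parts from N2, all in the same step.

That leaves us with some open questions. Where on the path does the transition state lie, and how high is it? Is there any stop between the two ends? And do the bonds change together or one after the other?

We need two conventions on the board before we go on. By bond order is meant the Wiberg bond order in the IAO basis. Barriers are counted from the minimum at the reactant end of the path; unless something else is named they are given in electronic energy, in the gas phase, at B3LYP-D3(BJ)/def2-SVP.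

We begin at the reactant end and put a finger on the three bonds we named, C5-N2, C5-C4 and N2-N7. At 2% of the stretch of the path in which the bonds change the electronic energy at B3LYP-D3(BJ)/def2-SVP in the gas phase is 15.8 kcal/mol above the minimum at the reactant end of the path, with C5-N2 at 2.38 Å (bond order 0.02), C5-C4 at 1.54 Å (0.92), N2-N7 at 1.42 Å (1.22).

Now we walk on and look for the top of the climb. The transition state lies at 22% of the stretch of the path in which the bonds change, and judged by how far the bond changes have come, the transition state is early. How high is that top? The climb comes out as a 34.1 kcal/mol barrier in electronic energy above the minimum at the reactant end of the path at B3LYP-D3(BJ)/def2-SVP in the gas phase. Beside it, the calculation places a 26.6 kcal/mol barrier in electronic energy above the minimum at the reactant end of the path at ωB97M-V/def2-TZVP//B3LYP-D3(BJ)/def2-SVP in the gas phase.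

Beyond the top, we ask whether the walk is interrupted anywhere. The path runs in one stage.

Then there is the question of sequence. We take N2-N7 as our reference and set each of the other two bonds against it in turn. Along the path N2-N7 changes before C5-N2, and along the path C5-C4 lags behind N2-N7.

We finish at the product end of the stretch, where we read the same three bonds once more, with the energy beside them. At 97% of the stretch of the path in which the bonds change the electronic energy at B3LYP-D3(BJ)/def2-SVP in the gas phase is 27.9 kcal/mol below the minimum at the reactant end of the path, with C5-N2 at 1.53 Å (bond order 0.86), C5-C4 at 2.14 Å (0.05), N2-N7 at 2.78 Å (0.01).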